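The forecaster thought of an intramolecular Diels-Alder cycloaddition on seeing `COC[C:1](COC/[CH:2]=[CH:5]/[CH:3]=[CH2:9])=[CH2:6]`. Reading the labels for myself: the diene runs from C2 through C5 and C3 to C9. C2 is the substituted end and carries the ether tether, and C9 is a bare methylene end. The alkene is C1 and C6. C1 bears the methoxymethyl group and the tether, and C6 is a plain methylene. The tether is methylene, oxygen, methylene: three atoms between C2 and C1. Two new bonds form, C9-C6 and C2-C1. C3-C5 rises to a double bond. C9-C3, C5-C2 and C6-C1 each drop to a single bond. The drawn product `COC[C@:1]12[CH2:6][CH2:9][CH:3]=[CH:5][C@@H:2]1COC2` has a six-membered carbon ring fused to a five-membered ring holding the oxygen. C1 ends up quaternary, and C2 ends up a methine. The shape of the transition state on this path is trans.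

The forecaster reasoned that neither the diene nor the alkene carried a conjugating acceptor or a strong donor on its reacting carbons. It judged that only weak alkyl and alkoxyalkyl substituents would act there. The forecaster assumed a plain thermal cycloaddition with an unactivated barrier. It expected the tether to bring the reacting ends close and to ease the climb somewhat. The trans-fused five-six system should cost energy on the way up, and the forecaster thought the quaternary centre at C1 would add to that cost. Its barrier estimate came from weighing these against each other.

For the lengths, the forecaster argued that C2-C1 would join the two most substituted ends. It expected that bond to form against the demands of the quaternary C1 and to stay long at the transition state. It expected a clearly shorter C9-C6 between the two plain methylene ends. The forecaster concluded that the transition state would be central. It reasoned that both forming bonds would still be well beyond their final lengths while the pi systems would be clearly engaged.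

Now the calculation, one item at a time. Unless something else is named, an energy here is an electronic energy at ωB97M-V/def2-TZVP on geometries from B3LYP-D3(BJ)/def2-SVP in the gas phase, and a barrier is counted from the minimum at the reactant end of the path. The path runs in one stage. For the trans path, the calculation gives a barrier in electronic energy above the minimum at the reactant end of the path at ωB97M-V/def2-TZVP//B3LYP-D3(BJ)/def2-SVP in the gas phase that comes to 23.6 kcal/mol. The blind forecast of 27.0 kcal/mol for the barrier in electronic energy above the minimum at the reactant end of the path at ωB97M-V/def2-TZVP//B3LYP-D3(BJ)/def2-SVP in the gas phase lies 3.4 kcal/mol over the calculated value. Past the saddle point stands the bicyclic product, with a reaction energy in electronic energy between the minima at the two ends of the path at ωB97M-V/def2-TZVP//B3LYP-D3(BJ)/def2-SVP in the gas phase that comes to -36.2 kcal/mol.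

Next, the geometry of the saddle point. The optimised structure has a C9-C6 distance of 2.25 Å at the transition state. The forecast of 2.15 Å for C9-C6 is 0.10 Å shorter than the calculated value and counts as a hit. The bond at the ring fusion shows a C2-C1 distance of 2.26 Å. The forecast of 2.40 Å for C2-C1 is 0.14 Å longer than the calculated value and counts as a hit. Side by side, C9-C6 at the transition state, 2.25 Å, and C2-C1, 2.26 Å, are about the same. For scale, the path closes with a C9-C6 distance of 1.54 Å at the product end of the path and a C2-C1 distance of 1.55 Å.

Then the electrons. Charges are IAO charges and bond orders are Wiberg bond orders in the IAO basis, at B3LYP-D3(BJ)/def2-SVP. Along the diene, the saddle point carries C3-C5 with a bond order of 1.36 at the transition state and C9-C3 with a bond order of 1.52. Then come C5-C2 with a bond order of 1.49 and C6-C1 with a bond order of 1.49. The forming pair shows C9-C6 with a bond order of 0.38 and C2-C1 with a bond order of 0.31. The bond order of C9-C6 at the transition state, 0.38, is larger than that of C2-C1, 0.31. Counted against the whole change, C9-C6 has made 38% of its change in bond order at the transition state, and C2-C1 has made 32% of its change in bond order. The two forming bonds have made 35% of their change in bond order on average, with a synchronicity of 0.92 at the transition state. As for the look of the transition state, the blind forecast that the transition state would be central does not hold: this is an early transition state.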